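I start at the methyl group of this structure: `c1(O)cc(O)ccc1CC[C@@H]([O:9][C@H:3]1[C@@H:2]([C@H:11]([C@H:4]([OH:8])[CH2:6][O:5]1)[OH:7])[OH:10])C`. From that methyl I step onto a stereogenic carbon. A chain leaves it through methylene groups and ends at a benzene ring bearing hydroxy groups. I set that arm aside for now and take the other exit from the same carbon, which is O9. The structures and energies rest on a neural network potential, OrbMol v2. O9 leads me to C3, and here the moving part begins. C3 holds both O9 and the ring oxygen O5. From C3 I walk the ring: C3-C2-C11-C4-C6-O5, and O5 is bonded back to C3. C2 carries the hydroxy oxygen O10. C11 carries O7, with H7 on it. C4 carries the hydroxy oxygen O8. C6 is a methylene group beside O5. The step is a tetrahydropyran ring passing out of its chair. The drawing leaves me with questions. How do the oxygens stand on the ring at the start: axial or equatorial? Could this chair be the poorer chair? What shape does the ring reach? How deep is the pucker at each point? Where does H7 point as the ring folds, toward O9 or toward O5? What does the motion cost? I take the shape at the start. In the chair, O9 on C3 is axial, O10 on C2 is axial, O7 on C11 is axial and O8 on C4 is axial. The path starts from this chair, which need not be the lower one. A chair lies at the start and a boat-like form at the end. In the chair the ring's puckering amplitude is 0.55 Å, at the top of the barrier 0.55 Å, in the boat-like form 0.77 Å. Now I follow H7 on O7. The distance H7···O9 is 2.0 Å in the chair, 1.9 Å at the top of the barrier and 3.4 Å in the boat-like form. In the chair the contact H7···O5 is 3.3 Å, at the top of the barrier 2.9 Å, in the boat-like form 2.1 Å. The potential imitates ωB97M-V with def2-TZVPD. Now I turn to the energies. Gas-phase electronic energy is meant, measured from the starting minimum, unless said otherwise. The climb costs a 10.5 kcal/mol barrier in electronic energy, and beside it I write a free energy barrier of 10.6 kcal/mol at 298 K (Grimme's treatment of low modes). One initial conformer stands behind the barrier. The end lies 5.5 kcal/mol above the start in electronic energy. In free energy at 298 K, the end minus the start is 5.8 kcal/mol. From the boat-like form the ring pays 5.0 kcal/mol in electronic energy for the reverse step. The step stops short of the opposite chair, which was not calculated.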